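`[CH2:2]=[S+:8][O-:9].Fc1c(F)c(F)c([C:4]#[CH:7])c(F)c1F`

Start with the two molecules as drawn. One has S8 between a methylene end, C2, and an oxygen, O9; S8 carries the formal positive charge and O9 the formal negative charge. The other has a triple bond between C4 and C7: C7 bears a hydrogen, and C4 bears the pentafluorophenyl ring. The step as drawn is `[CH2:2]=[S+:8][O-:9].Fc1c(F)c(F)c([C:4]#[CH:7])c(F)c1F>>Fc1c(F)c(F)c([C:4]2=[CH:7][CH2:2][S:8][O:9]2)c(F)c1F`.

The step drawn here, read from left to right, is a 1,3-dipolar cycloaddition of a sulfine (a thiocarbonyl oxide) to an alkyne.

Which bonds must change? The product shows C2-C7 and O9-C4 as new bonds, so a five-membered ring closes through C4, C7, C2, S8 and O9. C2-S8 drops to a single bond, and C7-C4, a triple bond on the left, stands as a double bond on the right. At the saddle point the reacting atoms form a ring of five atoms.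

On which structures do the energies stand? The saddle point and the minima on both sides were optimised at B3LYP-D3(BJ)/def2-SVP, and each further level is a single point on those structures.

That leaves three open questions. How far does the barrier differ from level to level, how high is it at each level, and what does the reaction energy come to? What follows is electronic energy at B3LYP-D3(BJ)/def2-SVP in the gas phase wherever nothing else is named, with each barrier counted from the separated molecules.

The shifts come before the barriers, one single point after the other. Going from B3LYP-D3(BJ)/def2-SVP to ωB97X-D/6-311+G(d,p)//B3LYP-D3(BJ)/def2-SVP, in electronic energy in the gas phase, raises the barrier, counted from the separated molecules, by 7.2 kcal/mol.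

What does the next single point do to the same barrier? Going from B3LYP-D3(BJ)/def2-SVP to ωB97X-D/def2-TZVP//B3LYP-D3(BJ)/def2-SVP, in electronic energy in the gas phase, raises the barrier, counted from the separated molecules, by 11.6 kcal/mol.

With both shifts settled, how high does the saddle point stand at each level? Keeping the structures of the saddle point and of the minima on both sides as B3LYP-D3(BJ)/def2-SVP gave them, the barrier in electronic energy above the separated molecules in the gas phase is 8.5 kcal/mol at B3LYP-D3(BJ)/def2-SVP, 15.7 kcal/mol at ωB97X-D/6-311+G(d,p) and 20.2 kcal/mol at ωB97X-D/def2-TZVP.

What remains is the energy between the two sides of the step. The calculation arrives at a reaction energy in electronic energy between the separate, relaxed molecules of the two sides at B3LYP-D3(BJ)/def2-SVP in the gas phase that comes to -64.2 kcal/mol. In the same order of levels, next comes a reaction energy in electronic energy between the separate, relaxed molecules of the two sides at ωB97X-D/6-311+G(d,p)//B3LYP-D3(BJ)/def2-SVP in the gas phase that comes to -59.6 kcal/mol. Last stands a reaction energy in electronic energy between the separate, relaxed molecules of the two sides at ωB97X-D/def2-TZVP//B3LYP-D3(BJ)/def2-SVP in the gas phase that comes to -49.2 kcal/mol.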